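Question: for the cycloaddition `C[C:8]#[N+:2][O-:7].C[C:4](C)=[CH:3]C=O>>C[C:8]1=[N:2][O:7][C:4](C)(C)[C@@H:3]1C=O`, follow the bond changes along the computed path and state where the transition state lies and how high the barrier is.

Two bonds have to be made. C8-C3 forms between the carbon end of `C[C:8]#[N+:2][O-:7]` and the aldehyde-bearing alkene carbon of `C[C:4](C)=[CH:3]C=O`. O7-C4 forms between the oxide oxygen and the alkene carbon that carries the two methyl groups. No bond is broken outright. Within the first partner the triple bond C8-N2 drops to a double bond. Within the second partner the double bond C3-C4 drops to a single bond. The atoms C8, N2, O7, C4 and C3 make up the ring that closes, and the product `C[C:8]1=[N:2][O:7][C:4](C)(C)[C@@H:3]1C=O` holds them in a ring of five atoms, with C3 now a stereocentre that still carries the aldehyde group. The formal charges on N2 and O7 are gone in the product as drawn.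

Three things are open. Do the bond changes come in a single sweep, or is there a pause between them? Where on the path does the highest point lie? How high is it?

Two conventions are needed to begin with. For the bonds, bond orders are Wiberg bond orders in the IAO basis. For the energies, what follows is electronic energy at B3LYP-D3(BJ)/def2-SVP in the gas phase wherever nothing else is named, with each barrier counted from the complex of the two partners.

On the question of a pause, the calculation finds that along the path the bonds change in one stage.

Now the path itself, taken from the reactant end. The things to look at on the climb are the two gaps that have to close, from C8 to C3 and from O7 to C4, and the energy that goes with them: at 26% of the stretch of the path in which the bonds change the electronic energy at B3LYP-D3(BJ)/def2-SVP in the gas phase is 15.3 kcal/mol above the complex of the two partners, with C8-C3 at 2.35 Å (bond order 0.16), O7-C4 at 2.27 Å (0.18).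

Next comes the highest point. As for its place, the transition state comes at 37% of the stretch of the path in which the bonds change. In terms of the bonds, judged by how far the bond changes have come, the transition state is early. How do the two new bonds compare there? In the optimised structure, O7-C4 and C8-C3 are about equally far along at the transition state. The reacting atoms form a ring of five atoms at this point, and the aldehyde carbonyl group is s-trans to the reacting double bond C3-C4.

The height of this point is the third question. The path's own level puts it at a barrier of 16.4 kcal/mol in electronic energy above the complex of the two partners at B3LYP-D3(BJ)/def2-SVP in the gas phase. A single-point energy on the same geometries yields a barrier of 17.9 kcal/mol in electronic energy above the complex of the two partners at ωB97M-V/def2-TZVP//B3LYP-D3(BJ)/def2-SVP in the gas phase.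

Beyond the highest point the midpoints of the two new bonds are worth locating. For the carbon-carbon bond, C8-C3 reaches half of its change at 52% of the stretch of the path in which the bonds change. For the carbon-oxygen bond, O7-C4 reaches half of its change at 54% of that stretch.

What remains is the product end of the path, where the ring is to be inspected once more through the same two distances, their bond orders and the energy: at 99% of the stretch of the path in which the bonds change the electronic energy at B3LYP-D3(BJ)/def2-SVP in the gas phase is 21.2 kcal/mol below the complex of the two partners, with C8-C3 at 1.57 Å (bond order 0.93), O7-C4 at 1.58 Å (0.83).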